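The methoxymethyl member: `COC[C@@H:1]([CH3:5])[O:2][C:6](SC)=[S:7]>>COC[CH:1]=[CH2:5].CS[C:6](=[O:2])[SH:7]`. The tert-butyl member: `CS[C:6](=[S:7])[O:2][C@@H:1](C(C)(C)C)[CH3:5]>>CS[C:6]([SH:7])=[O:2].CC(C)(C)[CH:1]=[CH2:5]`. The two reactions shown share their class: either one, taken from left to right as drawn, is a Chugaev elimination.

Same in both members: the left-hand side is a single molecule, and the right-hand side is two. On the left, C1 carries O2 and the methyl carbon C5, and H5 is one of the hydrogens on C5. O2 is bonded to C6, and C6 carries S7 through a double bond and also a methylthio group. On the right, one molecule is the alkene with C5 as its methylene end and C1 as its other carbon; the other molecule has C6 with O2, S7 and the methylthio group, and the former H5 sits on S7. The bond changes are the same in both. H5-S7 forms. H5-C5 breaks and C1-O2 breaks. C5-C1 rises to a double bond, O2-C6 rises to a double bond, and C6-S7 drops to a single bond. The one group that differs is the group on C1: a methoxymethyl group in the methoxymethyl member, a tert-butyl group in the tert-butyl member. On both sides of each reaction it is bonded directly to C1, an atom whose bonds change, and on the right it stands on the alkene. The oxygen of the methoxymethyl group is two bonds from C1.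

The structures of reactants and products were optimised once, in the gas phase, and both media use them; the reaction energies compared are electronic ones, from the single level B3LYP-D3(BJ)/def2-SVP; a reaction energy is, for both members, the difference between the separate, relaxed molecules of the two sides, left-hand side subtracted from right-hand side; a difference of 1.0 kcal/mol or less is too close to call; above that, the lower reaction energy is the more negative or less positive one. In the gas phase the reaction energy of the methoxymethyl member is 18.6 kcal/mol and that of the tert-butyl member 14.6 kcal/mol; the difference comes to 4.0 kcal/mol, and the lower value belongs to the tert-butyl member. Taken in a conductor-like polarizable continuum model of toluene, the reaction energy is 17.9 kcal/mol in the methoxymethyl member's case and 14.4 kcal/mol in the tert-butyl member's; the difference comes to 3.5 kcal/mol, and the lower value belongs to the tert-butyl member. Run the tert-butyl member's reaction forwards and the methoxymethyl member's backwards, on paper: the energy of that exchange is the tert-butyl member's reaction energy less the methoxymethyl member's. Putting the conductor-like model of toluene in place of the gas phase shifts the methoxymethyl member's reaction energy by -0.7 kcal/mol and the tert-butyl member's by -0.2 kcal/mol; that takes the difference from -4.0 kcal/mol to -3.5 kcal/mol: a change of 0.5 kcal/mol. Within the class (124 counted pairs from 141 reactions), by size, reaction energies shift by 0.8 kcal/mol in the median and differences change by 0.3 kcal/mol; eight in ten differences change by no more than 0.6 kcal/mol; ranking is possible in the gas phase for 96 pairs: in the conductor-like model of toluene the ranking comes out the same in 90, opposite in none, too close to call in 6; the pairs counted for the class include this pair. On a further pair from this class, the difference in the conductor-like model of toluene can be put equal to the one in the gas phase, a rule that is off by 0.6 kcal/mol or less eight times out of ten; of the 96 ranked pairs the ranking survives in 90; one reaction energy alone shifts by 0.8 kcal/mol in the median, at least double the 0.3 kcal/mol of a difference; whether the continuum model is right in itself, these counts do not say. In this pair the difference changes by 0.5 kcal/mol, within the rule's 0.6 kcal/mol; and the tert-butyl member keeps the lower reaction energy from the gas phase to the conductor-like model of toluene.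

How often such an estimate holds was counted on some computed cases of the class; for further cases it may hold less often.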